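Notes to self on the ring-opening of `C1NNNO1`, labelled `[O:6]1[NH:4][NH:8][NH:3][CH2:1]1`. As drawn it is a saturated ring of five atoms. C1 is a methylene group and sits between O6 and N3. The three nitrogens N3, N8 and N4 stand in a row, each carrying one hydrogen, and N4 is joined to O6, which links back to C1. There are no substituents besides hydrogen anywhere on the ring.

The products are `[CH2:1]=[NH:3]` and `[H]/[N:8]=[NH+:4]/[O-:6]`. To get there, N8-N3 breaks and C1-O6 breaks. C1-N3 rises to a double bond in the imine fragment, and N4-N8 rises to a double bond in the three-atom fragment, which is drawn with a positive formal charge on N4 and a negative one on O6. The reacting atoms make up a ring of five atoms at the transition state, so every ring atom is involved.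

What would one guess from the structures alone? The forecaster reasoned that the carbon-oxygen bond is the more polar of the two breaking bonds. It reasoned that the lone pair on N3 could push toward C1 while O6 takes up the departing density. Stretching the nitrogen-nitrogen bond first would, in the forecaster's view, leave a poorly stabilised nitrogen centre. The forecaster therefore expected C1-O6 to change before N8-N3. It thought that the charge-separated arrangement in between would be stabilised well enough for the path to run in two stages. For the barrier, the forecaster argued that iminium-type help at C1 should make the carbon-oxygen cleavage cheaper than a generic ring fragmentation, and that the weak nitrogen-nitrogen bond would add only a small cost. The forecaster expected a transition state that is central, given the small overall energy change that it assumed.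

Now the calculation, walking from the ring toward the fragments. Conventions, once: barriers are counted from the minimum at the reactant end of the path; unless something else is named they are given in electronic energy, in the gas phase, at B3LYP-D3(BJ)/def2-SVP; the bond orders are of Wiberg's kind, in the IAO basis.

Start where the ring is still a ring and look at the two bonds that have to go: 1% into the stretch of the path in which the bonds change, the electronic energy at B3LYP-D3(BJ)/def2-SVP in the gas phase stands at 6.4 kcal/mol above the minimum at the reactant end of the path; N8-N3 is 1.47 Å long (bond order 0.97), C1-O6 is 1.44 Å long (0.93).

Next question is where the top sits. In the calculation, the transition state lies at 44% of the stretch of the path in which the bonds change. On that location, the blind forecast that the transition state would be central holds: judged by how far the bond changes have come, the transition state is central. At that top I want the state of both breaking bonds: at the transition state, N8-N3 and C1-O6 are about equally far along. The midpoints of the two changes are worth writing down as well: N8-N3 is half changed at 45% of the stretch of the path in which the bonds change, and C1-O6 is half changed at 47% of that stretch. Concerning the sequence, the blind forecast that C1-O6 would change before N8-N3 along the path stays open: the calculation does not settle it. The forecast that the path would run in two stages does not hold: the path runs in one stage.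

How high is the top? The path itself has a barrier of 24.8 kcal/mol in electronic energy above the minimum at the reactant end of the path at B3LYP-D3(BJ)/def2-SVP in the gas phase. Single points on the same geometries come out as a barrier of 31.9 kcal/mol in electronic energy above the minimum at the reactant end of the path at ωB97M-V/def2-TZVP//B3LYP-D3(BJ)/def2-SVP in the gas phase. As for the height, the blind forecast of 29.0 kcal/mol for the barrier in electronic energy above the minimum at the reactant end of the path at B3LYP-D3(BJ)/def2-SVP in the gas phase came out 4.2 kcal/mol too high.

Finally the product end, where the thing to check is the separation of the two fragments across the old ring bonds: 98% into the stretch of the path in which the bonds change, the electronic energy at B3LYP-D3(BJ)/def2-SVP in the gas phase stands at 3.6 kcal/mol above the minimum at the reactant end of the path; N8-N3 is 2.50 Å long (bond order 0.05), C1-O6 is 2.47 Å long (0.06).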